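Two bonds have to break in `C/C(Br)=[C:1]1\[CH2:2][C:6](=O)[O:8]1>>CC(Br)=[C:1]=[O:8].O=[C:6]=[CH2:2]`: C2-C1 and C6-O8. No bond forms between atoms that were apart. The reactant holds a four-membered ring with a carbonyl group on it, and a ring carbon carries a double bond to an outside carbon that bears a methyl group and a bromine atom. C2-C6 rises to a double bond, and O8-C1 rises to a double bond. As drawn, from left to right, this step is a [2+2] cycloreversion of a 4-alkylidene beta-lactone to two ketenes.

What stands between the left side and the right side is a saddle point. How high does it lie, and does that height come as one number? Unless something else is named, an energy here is an electronic energy at ωB97M-V/def2-TZVP on geometries from B3LYP-D3(BJ)/def2-SVP in the gas phase, and a barrier is counted from the reactant at its lowest located minimum. The climb to the saddle point comes out as a 51.4 kcal/mol barrier in electronic energy above the reactant at its lowest located minimum at ωB97M-V/def2-TZVP//B3LYP-D3(BJ)/def2-SVP in the gas phase.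

From where is that count made? The left side holds one molecule, so there are no two partners to separate and no complex of them to weigh. The path has a minimum at its reactant end, and that point offers a starting point too. Counted from there, the calculation arrives at a 51.4 kcal/mol barrier in electronic energy above the minimum at the reactant end of the path at ωB97M-V/def2-TZVP//B3LYP-D3(BJ)/def2-SVP in the gas phase.

What happens to the height when the geometries stay and the level changes? On the geometries optimised at B3LYP-D3(BJ)/def2-SVP, the saddle point's and those of the minima on both sides, the barrier in electronic energy above the reactant at its lowest located minimum in the gas phase comes to 49.2 kcal/mol at B3LYP-D3(BJ)/def2-SVP, 50.4 kcal/mol at B3LYP/6-31G(d), 51.6 kcal/mol at ωB97X-D/def2-TZVP and 51.4 kcal/mol at ωB97M-V/def2-TZVP. How far do two of these levels stand from the level of the geometry itself? For the first of them, in electronic energy in the gas phase, the change from B3LYP-D3(BJ)/def2-SVP to B3LYP/6-31G(d)//B3LYP-D3(BJ)/def2-SVP raises the barrier, counted from the reactant at its lowest located minimum, by 1.2 kcal/mol. For the second, in electronic energy in the gas phase, the change from B3LYP-D3(BJ)/def2-SVP to ωB97X-D/def2-TZVP//B3LYP-D3(BJ)/def2-SVP raises the barrier, counted from the reactant at its lowest located minimum, by 2.4 kcal/mol.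

The medium comes last among the changes. What does a continuum around the molecule do to the count? With the first solvent, going from the gas phase to a conductor-like polarizable continuum model of toluene at B3LYP-D3(BJ)/def2-SVP, in electronic energy, lowers the barrier, counted from the reactant at its lowest located minimum, by 3.8 kcal/mol, and going from the gas phase to the SMD (solvation model based on density) continuum model of toluene at B3LYP-D3(BJ)/def2-SVP, in electronic energy, lowers the barrier, counted from the reactant at its lowest located minimum, by 2.5 kcal/mol. With the second solvent, going from the gas phase to a conductor-like polarizable continuum model of acetonitrile at B3LYP-D3(BJ)/def2-SVP, in electronic energy, lowers the barrier, counted from the reactant at its lowest located minimum, by 7.5 kcal/mol, and going from the gas phase to the SMD (solvation model based on density) continuum model of acetonitrile at B3LYP-D3(BJ)/def2-SVP, in electronic energy, lowers the barrier, counted from the reactant at its lowest located minimum, by 6.6 kcal/mol.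

Where does the step lead? The right side holds `CC(Br)=C=O` and `C=C=O`. The step has a reaction energy in electronic energy between the minima at the two ends of the path at B3LYP-D3(BJ)/def2-SVP in the gas phase that comes to 27.4 kcal/mol. It also has a reaction energy in electronic energy between the minima at the two ends of the path at ωB97M-V/def2-TZVP//B3LYP-D3(BJ)/def2-SVP in the gas phase that comes to 29.8 kcal/mol.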